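`CC[C@@:8]1(C2CCCC2)[CH2:5][C:9](=O)[O:3]1>>CC[C:8](C1CCCC1)=[CH2:5].O=[C:9]=[O:3]`

`CC[C@@:8]1(c2cc(F)cc(F)c2)[CH2:5][C:9](=O)[O:3]1>>CC[C:8](c1cc(F)cc(F)c1)=[CH2:5].O=[C:9]=[O:3]`

The two reactions drawn here belong to one class: read from left to right, each is a loss of carbon dioxide from a beta-lactone ([2+2] cycloreversion to an alkene).

What stays the same in the cyclopentyl member and the 3,5-difluorophenyl member is the reacting core: each reactant is a beta-lactone, with a four-membered ring of three carbon atoms and one oxygen atom. Around this ring, the methylene carbon C5 is bonded to the fully substituted carbon C8 and to the carbonyl carbon C9, and the ring oxygen O3 links C9 to C8. C9 also bears a doubly bonded oxygen outside the ring, and C8 bears an ethyl group. In both reactions, the C5-C9 bond breaks and the C8-O3 bond breaks, so the ring comes apart into two molecules. C5-C8 rises to a double bond, and O3-C9 rises to a double bond. The one group that is changed stands directly on C8, a reacting atom. In the cyclopentyl member, this group is a saturated five-membered carbon ring attached through one ring carbon. In the 3,5-difluorophenyl member, it is a benzene ring attached through one ring carbon, with a fluorine atom on each of the two positions meta to that carbon. One product of each reaction is carbon dioxide, built from C9, O3 and the carbonyl oxygen. The other product is an alkene with C5 as its methylene end and with C8 bearing the ethyl group and the changed group.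

Both media use one set of geometries, optimised in the gas phase; the barriers are given in electronic energy, all of them at B3LYP-D3(BJ)/def2-SVP; either member's barrier starts from the reactant at its lowest located minimum; a gap is called only where it is larger than 1.0 kcal/mol.

In the gas phase, the cyclopentyl member has a barrier of 31.9 kcal/mol and the 3,5-difluorophenyl member one of 34.0 kcal/mol; between the two lies a gap of 2.1 kcal/mol, the cyclopentyl member being the lower.

In a conductor-like polarizable continuum model of toluene the calculation gives 29.7 kcal/mol for the cyclopentyl member and 31.1 kcal/mol for the 3,5-difluorophenyl member: the two lie 1.4 kcal/mol apart, and the cyclopentyl member has the lower barrier.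

The change from the gas phase to the conductor-like model of toluene moves the cyclopentyl member's barrier by -2.2 kcal/mol and the 3,5-difluorophenyl member's by -2.9 kcal/mol; the gap between the two, counted as the 3,5-difluorophenyl member's barrier less the cyclopentyl member's, changes from +2.1 kcal/mol to +1.4 kcal/mol, by 0.7 kcal/mol.

Across 196 counted pairs of 106 reactions in this class, a gap moves by 0.8 kcal/mol in the median where a barrier moves by 2.2 kcal/mol (sizes alone), and by 1.6 kcal/mol or less in eight pairs of ten; the order that is called in the gas phase, in 151 pairs, stands in the conductor-like model of toluene in 145, is turned round in none and is too close to call in 6; this pair is one of those counted.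

If a further pair of this class is in question, what the gap is in the gas phase serves as the estimate in the conductor-like model of toluene, and eight of ten stay within 1.6 kcal/mol of that; a single barrier is another matter: its median move, 2.2 kcal/mol, is at least twice the gap's, 0.8 kcal/mol; none of these numbers says how accurate the continuum model is.

Worked on this pair: a move of 0.7 kcal/mol, within the allowance of 1.6 kcal/mol; the cyclopentyl member has the lower barrier in the gas phase and in the conductor-like model of toluene alike: the order holds.

How often such an estimate holds was counted on some computed cases of the class; for further cases it may hold less often.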